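`C/[CH:6]=[N+:9](/C)[O-:1].O=C1OC[CH:4]=[CH:7]1>>C[C@@H:6]1[N:9](C)[O:1][C@@H:7]2C(=O)OC[C@H:4]12`

`CC(=O)/[CH:6]=[N+:9](/C)[O-:1].O=C1OC[CH:4]=[CH:7]1>>CC(=O)[C@@H:6]1[N:9](C)[O:1][C@@H:7]2C(=O)OC[C@H:4]12`

The two reactions drawn here belong to one class: read from left to right, each is a 1,3-dipolar cycloaddition of a nitrone to an alkene.

Same in the methyl member and the acetyl member: the alkene partner and the core of the dipole. The alkene is a butenolide, a five-membered lactone ring with the double bond C4-C7 in it; C7 is bonded to the lactone carbonyl carbon and C4 to the ring methylene. The dipole is a nitrone, with C6 double-bonded to N9, a positive formal charge on N9, a negative one on O1, and a methyl group on N9 that takes no part. The bond changes are shared as well: C6-C4 forms, O1-C7 forms, C6-N9 drops to a single bond, and C4-C7 drops to a single bond. No bond breaks outright in the drawing. What differs is one group, on C6 itself, an atom that takes on a new bond: a methyl group in the methyl member, an acetyl group in the acetyl member, joined to C6 through its carbonyl carbon. Each product is a neutral bicycle: a new isoxazolidine ring of five atoms, O1, N9, C6, C4 and C7, fused to the lactone ring along C4-C7.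

The numbers compared are electronic energies in the gas phase; at 1.0 kcal/mol or less a gap counts as too close to call; each structure is the one optimised at B3LYP-D3(BJ)/def2-SVP, whatever the level of its energy; the two barriers have the same kind of zero: the separated molecules.

The methyl member's barrier stands at 10.4 kcal/mol and the acetyl member's at 9.3 kcal/mol at B3LYP-D3(BJ)/def2-SVP; the gap is 1.1 kcal/mol, and the lower barrier is the acetyl member's.

The methyl member comes to a barrier of 17.3 kcal/mol at ωB97M-V/def2-TZVP, the acetyl member to one of 14.4 kcal/mol; the acetyl member's is the lower by 2.9 kcal/mol.

The methyl member's barrier moves by +6.9 kcal/mol from B3LYP-D3(BJ)/def2-SVP to ωB97M-V/def2-TZVP, the acetyl member's by +5.1 kcal/mol; the gap between the two, counted as the acetyl member's barrier less the methyl member's, changes from -1.1 kcal/mol to -2.9 kcal/mol, by 1.8 kcal/mol.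

Taking the counted pairs of the class together, 340 pairs of 432 reactions, barriers move by 5.3 kcal/mol in the median, gaps by 0.6 kcal/mol, each taken without its sign; in eight of ten pairs the gap moves by 1.0 kcal/mol at most; taken over the 249 pairs whose gap is called at B3LYP-D3(BJ)/def2-SVP: the same order at ωB97M-V/def2-TZVP in 214, the other order in 1, too close to call in 34; this pair is one of those counted.

As for a further pair of this class, the gap at B3LYP-D3(BJ)/def2-SVP carries over to ωB97M-V/def2-TZVP as it is, within 1.0 kcal/mol in eight cases of ten; a barrier by itself moves by 5.3 kcal/mol in the median, at least twice as far as a gap (0.6 kcal/mol); what is counted is what the change of level does to a pair's gap, not the error of either level.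

This pair's own move of the gap, 1.8 kcal/mol, lies beyond the 1.0 kcal/mol that covers eight cases of ten; the pair's order holds: the acetyl member has the lower barrier at B3LYP-D3(BJ)/def2-SVP and at ωB97M-V/def2-TZVP.

How often such an estimate holds was counted on some computed cases of the class; for further cases it may hold less often.

The members are compared by their exo transition states, and the endo ones are left out.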